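`CC(C)[N:5]=[N+:2]=[N-:4].NC(=O)[CH:6]=[CH2:9]`

An isopropyl group sits on N5 of the azide `CC(C)[N:5]=[N+:2]=[N-:4]`, and an amide group sits on C6 of the alkene `NC(=O)[CH:6]=[CH2:9]`, whose other alkene carbon, C9, is a methylene end. The product is `CC(C)[N:5]1[N:2]=[N:4][CH2:9][C@H:6]1C(N)=O`. As drawn, from left to right, this step is a 1,3-dipolar cycloaddition of an azide to an alkene. In the azide as drawn, the middle nitrogen N2 carries a formal positive charge and the terminal nitrogen N4 a formal negative charge, whereas the product carries no formal charge on any atom. Two bonds are new on the product side: N5-C6 forms between the isopropyl-bearing nitrogen and the amide-bearing carbon, and N4-C9 forms between the terminal nitrogen and the methylene carbon. N5-N2 drops to a single bond, and C6-C9 drops to a single bond; no link between two atoms is lost outright. The new ring has five atoms, three nitrogens and two carbons, in the sequence N5, N2, N4, C9, C6. On the product side C6 has four different neighbours, namely a hydrogen, the amide carbon, N5 and C9, and it is drawn as a stereocentre of one configuration.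

Electronic energies in the gas phase are used throughout; one set of geometries, optimised at B3LYP-D3(BJ)/def2-SVP, serves both levels; a reaction energy is the difference between the separate, relaxed molecules of the two sides. From B3LYP-D3(BJ)/def2-SVP to ωB97M-V/def2-TZVP this step's reaction energy goes from -28.8 kcal/mol to -31.6 kcal/mol, a shift of -2.8 kcal/mol. Among the 636 steps counted for this class, the median shift is -2.8 kcal/mol, with eight of ten between -3.9 kcal/mol and -1.6 kcal/mol; among those counted, this step lies inside that span. With a further step of this class in hand, the class's rule gives that step's reaction energy at ωB97M-V/def2-TZVP as the one at B3LYP-D3(BJ)/def2-SVP less 2.8 kcal/mol, allowing 1.2 kcal/mol, that span's farthest reach from its median; that margin is on the change of level alone. On this step -28.8 kcal/mol less 2.8 kcal/mol gives -31.6 kcal/mol, which is the value computed at ωB97M-V/def2-TZVP to the tenth.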